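The bonds to be made and broken stand in the reaction itself: `FC(F)(F)[C:2]#[N+:1][S-:4].CC(C)N(C)[C:5]#[N:9]>>CC(C)N(C)[c:5]1[s:4][n:1][c:2](C(F)(F)F)[n:9]1`. Two bonds form, C2-N9 and S4-C5. No bond breaks. C2-N1 and N9-C5 are triple bonds on the left and ring bonds on the right, and each stays between its own two atoms.

The step drawn here, read from left to right, is a 1,3-dipolar cycloaddition of a nitrile sulfide to a nitrile.

What is the molecule that carries the sulfur? It is the nitrile sulfide `FC(F)(F)[C:2]#[N+:1][S-:4]`. Its reacting chain runs C2, N1, S4. A triple bond joins C2 to N1, N1 carries the formal positive charge, and S4 carries the formal negative one. S4 is the end of the chain and is attached to N1 alone.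

What sits on the carbon end of that chain? C2 bears a trifluoromethyl group, three fluorines on one carbon, and this group is the only substituent of the molecule.

What is the other molecule? It is the nitrile `CC(C)N(C)[C:5]#[N:9]`. A triple bond joins C5 to N9. N9 is the end of the chain and bears no other group. C5 carries an amine nitrogen, and that nitrogen holds a methyl group and an isopropyl group. None of the reacting atoms in either molecule bears a hydrogen.

Which end meets which? C2, the carbon with the trifluoromethyl group, is joined to N9, the bare nitrogen end of the nitrile. S4, the sulfur end, is joined to C5, the carbon with the amine nitrogen. Each molecule therefore offers both of its ends, and the two new links close the chain of one molecule onto the chain of the other.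

What comes out? The product is `CC(C)N(C)[c:5]1[n:9][c:2](C(F)(F)F)[n:1][s:4]1`. It holds a five-membered ring of one sulfur, two nitrogens and two carbons. Read round the ring, the atoms run S4, N1, C2, N9, C5 and back to S4. C2 still bears the trifluoromethyl group, and C5 still bears the amine nitrogen with its methyl and isopropyl groups. N1 stays attached to S4, and the formal charges on these two atoms are gone: the product is drawn with none.

How far a bond has come means the share that it has made of its change in Wiberg bond order between the path's two ends; energies are electronic, at B3LYP-D3(BJ)/def2-SVP, in the gas phase, counted from the complex of the two partners. The barrier comes to 8.0 kcal/mol, the reaction energy to -57.7 kcal/mol. The saddle point has C2-N9 at 1.90 Å (bond order 0.38) and S4-C5 at 3.27 Å (bond order 0.10).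

There the two forming bonds have come 19% of their way on the mean; in its class, 55 steps computed alike, the median is 20% and eight of ten lie between 17% and 22%: this step lies inside that span. Of these steps the half with a reaction energy of -51.7 kcal/mol or under has its saddle points at a median of 18%, the other half at 21%: in this class the bonds have come less far at the saddle points of the more downhill steps; this step is of the more downhill half. From class to class: of the 154 classes computed alike, the third whose median reaction energies are the most downhill (-108.0 kcal/mol to -35.0 kcal/mol) has its classes' saddle points at a median of 26%, the middle third 39%, the third at the uphill end (-10.0 kcal/mol to +38.3 kcal/mol) 51%; this step's class, at -51.7 kcal/mol, is of the first third; for related steps textbooks know this direction, the more downhill the earlier the saddle point, as the Hammond postulate. In this step's class the bonds have come within 3 points of the class's median in eight of ten or more of the steps: so much to allow for on a next step of the class; less far the more downhill that next step is. B3LYP-D3(BJ)/def2-SVP puts this step's reaction energy too high: on the same geometries ωB97M-V/def2-TZVP gives -66.3 kcal/mol. At ωB97M-V/def2-TZVP the median reaction energy for this step's class would be about -60 kcal/mol in place of -51.7 kcal/mol.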